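`C[C@:1]1(c2ccc(C#N)cc2)[CH:4]=[CH:2][CH2:9][S:7]1(=O)=O`

On this ring the two carbons bonded to S7 carry different groups: C1 bears a methyl group and a phenyl ring with a cyano group para to C1, while C9 is a bare methylene carbon. Between them lie C4 and C2, joined by the ring's double bond, each with one hydrogen. S7 itself holds two oxygens and completes the five-membered ring. The step as drawn is `C[C@:1]1(c2ccc(C#N)cc2)[CH:4]=[CH:2][CH2:9][S:7]1(=O)=O>>C/[C:1](c1ccc(C#N)cc1)=[CH:4]/[CH:2]=[CH2:9].O=[S:7]=O`. As drawn, from left to right, this step is a cheletropic loss of sulfur dioxide from a 3-sulfolene to a diene. C1-S7 and C9-S7 break in the same step, and S7 leaves with its two oxygens. On the carbon chain that stays, C1-C4 rises to a double bond, C2-C9 rises to a double bond, and C4-C2 drops to a single bond.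

The saddle point of this step and the minima on both sides were optimised at B3LYP-D3(BJ)/def2-SVP, and every other level here is a single point on those geometries. How high is the barrier at that level, what does each other level do to it, and what reaction energy does each level assign? As a convention, energies are given in electronic energy at B3LYP-D3(BJ)/def2-SVP in the gas phase, unless something else is named, and a barrier is counted from the reactant at its lowest located minimum.

The shifts come first, one level at a time. In electronic energy in the gas phase, the change from B3LYP-D3(BJ)/def2-SVP to B3LYP-D3(BJ)/6-31G(d)//B3LYP-D3(BJ)/def2-SVP raises the barrier, counted from the reactant at its lowest located minimum, by 1.8 kcal/mol. A second functional then enters on the basis set of that single point: in electronic energy in the gas phase, the change from B3LYP-D3(BJ)/def2-SVP to M06-2X/6-31G(d)//B3LYP-D3(BJ)/def2-SVP raises the barrier, counted from the reactant at its lowest located minimum, by 10.4 kcal/mol. One further functional comes with three basis sets, taken in turn. With the first of them, in electronic energy in the gas phase, the change from B3LYP-D3(BJ)/def2-SVP to ωB97X-D/6-311+G(d,p)//B3LYP-D3(BJ)/def2-SVP raises the barrier, counted from the reactant at its lowest located minimum, by 9.3 kcal/mol. With the second, in electronic energy in the gas phase, the change from B3LYP-D3(BJ)/def2-SVP to ωB97X-D/def2-SVP//B3LYP-D3(BJ)/def2-SVP raises the barrier, counted from the reactant at its lowest located minimum, by 9.0 kcal/mol. And with the last, in electronic energy in the gas phase, the change from B3LYP-D3(BJ)/def2-SVP to ωB97X-D/def2-TZVP//B3LYP-D3(BJ)/def2-SVP raises the barrier, counted from the reactant at its lowest located minimum, by 13.2 kcal/mol.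

Now the barriers themselves, in the same order of levels, headed by the level of the geometries. On the geometries optimised at B3LYP-D3(BJ)/def2-SVP, the saddle point's and those of the minima on both sides, the barrier in electronic energy above the reactant at its lowest located minimum in the gas phase comes to 18.3 kcal/mol at B3LYP-D3(BJ)/def2-SVP, 20.0 kcal/mol at B3LYP-D3(BJ)/6-31G(d), 28.6 kcal/mol at M06-2X/6-31G(d), 27.5 kcal/mol at ωB97X-D/6-311+G(d,p), 27.2 kcal/mol at ωB97X-D/def2-SVP and 31.4 kcal/mol at ωB97X-D/def2-TZVP.

The reaction energies call for the relaxed ring on one side and the relaxed diene and sulfur dioxide on the other, and the saddle point plays no part in them. The level of the geometries yields a 6.3 kcal/mol reaction energy in electronic energy between the separate, relaxed molecules of the two sides at B3LYP-D3(BJ)/def2-SVP in the gas phase. Next in the series stands a 7.9 kcal/mol reaction energy in electronic energy between the separate, relaxed molecules of the two sides at B3LYP-D3(BJ)/6-31G(d)//B3LYP-D3(BJ)/def2-SVP in the gas phase, and the second functional gives a 12.5 kcal/mol reaction energy in electronic energy between the separate, relaxed molecules of the two sides at M06-2X/6-31G(d)//B3LYP-D3(BJ)/def2-SVP in the gas phase. With the remaining functional, the first basis set gives an 8.4 kcal/mol reaction energy in electronic energy between the separate, relaxed molecules of the two sides at ωB97X-D/6-311+G(d,p)//B3LYP-D3(BJ)/def2-SVP in the gas phase and the second a 9.6 kcal/mol reaction energy in electronic energy between the separate, relaxed molecules of the two sides at ωB97X-D/def2-SVP//B3LYP-D3(BJ)/def2-SVP in the gas phase. The final level in the series gives an 11.6 kcal/mol reaction energy in electronic energy between the separate, relaxed molecules of the two sides at ωB97X-D/def2-TZVP//B3LYP-D3(BJ)/def2-SVP in the gas phase.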